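Groups at the reacting atoms in `[H]/[N:2]=[CH:7]/[C:6](=C)[C:8](C)(CC)[NH2:1]>>[H]/[N:1]=[C:8](\C)CC.C=[C:6]=[CH:7][NH2:2]`: C8 has four non-hydrogen neighbours, a methyl group, an ethyl group, the amino nitrogen N1 and the alkene carbon C6. A hydrogen-nitrogen bond forms, a carbon-carbon bond breaks, a hydrogen-nitrogen bond breaks, a carbon-carbon single bond becomes a double bond, a carbon-nitrogen single bond becomes a double bond and a carbon-nitrogen double bond becomes a single bond: this pattern the step shares with the other members of its class, steps that start from one molecule, all from a public data set, all recomputed alike. The class takes in which changing bonds share an atom and leaves out all else in a structure; in size the members go up to 10 non-hydrogen atoms. The reactant `[H]/[N:2]=[CH:7]/[C:6](=C)[C:8](C)([NH2:1])CC` is one open-chain molecule with two nitrogens. N1 is a primary amine nitrogen carrying H1 and one further hydrogen; N2 is an imine nitrogen carrying one hydrogen, double-bonded to C7. C7 bears one hydrogen and joins C6, and C6 carries a terminal methylene group through a double bond. The two nitrogens sit at opposite ends of the carbon chain C7, C6, C8. H1 moves from N1 to N2: N1-H1 breaks and N2-H1 forms. C8-C6 breaks in the same step, and the molecule comes apart in two. C8-N1 rises to a double bond, C7-C6 rises to a double bond, and N2-C7 drops to a single bond. At the saddle point H1, N1, C8, C6, C7 and N2 form a ring of six atoms. One product, `[H]/[N:1]=[C:8](\C)CC`, is an imine: N1 now bears one hydrogen, C8 the methyl and ethyl groups. The other, `C=[C:6]=[CH:7][NH2:2]`, is an allene: C6 now has double bonds to C7 and to its methylene carbon, and N2 is an amino nitrogen with two hydrogens. On geometries from B3LYP-D3(BJ)/def2-SVP throughout: electronic energies in the gas phase, with barriers from the minimum at the reactant end of the path. From M06-2X/def2-TZVP to ωB97M-V/def2-TZVP this step's barrier goes from 57.8 kcal/mol to 59.6 kcal/mol: by +1.8 kcal/mol. Among the 46 steps of its class computed alike the median move is +1.7 kcal/mol; between +1.1 kcal/mol and +2.3 kcal/mol lie eight of ten: this step lies inside that span. What carries over to a next step computed alike is the barrier at M06-2X/def2-TZVP plus the class's median, with an allowance of 0.6 kcal/mol, as an estimate of the barrier at ωB97M-V/def2-TZVP: eight of ten or more of the counted steps lay inside. Taken as it is, this step's barrier at M06-2X/def2-TZVP misses the one at ωB97M-V/def2-TZVP by 1.8 kcal/mol; with the median added the sum reads 59.5 kcal/mol and misses by 0.1 kcal/mol: within the allowance. This step is itself among the 46 steps counted.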